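The forecaster could see the structures, the bonds that change, the level and the medium; it could see no number of the calculation. What, then, can anyone read off the drawing? Partner A is `C[C-:8]=[N+:7]=[C:1](C)O`, which bears C1, N7 and C8, and partner B is `[CH3:3]O`, which bears C3 and H3. Partner A is drawn with N7 between two carbons: C8, which bears a methyl group and a negative formal charge, and C1, which bears a methyl group and a hydroxyl group. Two bonds form, C3-C8 and C1-H3, while C3-H3 breaks and C1-N7 drops to a single bond. The drawing says nothing about what this costs, or about where each atom stands at the saddle point. Those are the things that have to be known.

The forecaster reasoned that C1 would accept H3 as a hydride and that C8 would attack C3. It reasoned that breaking a carbon-hydrogen bond on a saturated carbon with a tame, delocalised dipole would be costly. It expected that cost to stand despite an exothermic conversion. For the geometry, the hydrogen should sit roughly midway between C3 and C1. The forecaster reasoned that the hydride shift would lead and that the closure of C3-C8 would trail it. The forecaster argued that the exothermic drive would pull the saddle toward the reactants, but it judged that the costly bond cleavage would keep the saddle near the middle of the path.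

How high does the step lie? Before any energy can be trusted, its terms must be fixed: the level is ωB97M-V/def2-TZVP//B3LYP-D3(BJ)/def2-SVP in the gas phase and the energies are given in electronic energy, unless something else is named; a barrier is counted from the complex of the two partners. What must be paid to bring the two partners into shape? The electronic distortion energy of partner A at B3LYP-D3(BJ)/def2-SVP in the gas phase, 37.3 kcal/mol, is larger than that of partner B, 28.3 kcal/mol. Set against these two costs, the calculation has an electronic interaction energy of -30.1 kcal/mol between the two distorted partners at the transition state at B3LYP-D3(BJ)/def2-SVP in the gas phase. What do the three terms come to? The 37.3 kcal/mol of electronic energy to distort partner A, the 28.3 kcal/mol of electronic energy to distort partner B and the electronic interaction energy of -30.1 kcal/mol between them add up to the barrier of 35.5 kcal/mol in electronic energy above the separated molecules at B3LYP-D3(BJ)/def2-SVP in the gas phase. One figure is still missing. The calculation settles on a 45.3 kcal/mol barrier in electronic energy above the complex of the two partners at ωB97M-V/def2-TZVP//B3LYP-D3(BJ)/def2-SVP in the gas phase. The blind forecast of 38.0 kcal/mol for the barrier in electronic energy above the complex of the two partners at ωB97M-V/def2-TZVP//B3LYP-D3(BJ)/def2-SVP in the gas phase lies 7.3 kcal/mol under the calculated value.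

And what separates the two ends of the path? The step comes with a reaction energy in electronic energy between the minima at the two ends of the path at ωB97M-V/def2-TZVP//B3LYP-D3(BJ)/def2-SVP in the gas phase that comes to -51.1 kcal/mol.

An energy says nothing about where the atoms are, so the geometry needs its own check. Take the new carbon-carbon bond. The path ends with C3-C8 at 1.53 Å at the product end of the path, and the saddle point has C3-C8 at 2.61 Å at the transition state. The forecast of 2.20 Å for C3-C8 is 0.41 Å shorter than the calculated value. Now the bond that receives the hydrogen. The path ends with C1-H3 at 1.10 Å at the product end of the path, and the saddle point holds C1-H3 at 1.34 Å at the transition state. The forecast of 1.35 Å for C1-H3 is 0.01 Å longer than the calculated value and counts as a hit. And the bond that gives the hydrogen up? The path starts from C3-H3 at 1.11 Å at the reactant end of the path and reaches C3-H3 at 1.42 Å at the transition state.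

Lengths alone leave open how far each bond has changed, and for that a measure is needed: by bond order is meant the Wiberg bond order in the IAO basis, by charge the IAO charge, at B3LYP-D3(BJ)/def2-SVP. The saddle point carries a bond order of 0.48 for C3-H3 at the transition state and a bond order of 1.12 for C1-N7. Measured against the ends of the path, C3-C8 has covered 29% of the way to its product bond order, C1-H3 has covered 50% of the way to its product bond order and C3-H3 has covered 50% of the way to its product bond order. C1-H3 is further along than C3-C8 at the transition state. Is there any intermediate stop on the way? Along the path the bonds change in one stage. Where, then, does the saddle lie? On average the three forming and breaking bonds stand at 43% of their change in bond order at the transition state. The blind forecast that the transition state would be central holds: this is a central transition state.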